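`[CH:8]#[N+:5][CH2-:2].CO/[CH:9]=[CH:6]/C`

Two bonds have to be made, C8-C9 and C2-C6, and no bond of the drawn structures is broken outright. The three-atom partner `[CH:8]#[N+:5][CH2-:2]` carries its reacting carbons at the two ends: C8 is the terminal carbon drawn with a triple bond to N5, and C2 is the methylene end drawn with the negative charge beside the positive N5. The alkene partner `CO/[CH:9]=[CH:6]/C` offers C9, which bears the methoxy group, and C6, which bears the methyl group. C8 joins C9 and C2 joins C6, so a five-membered ring closes in the product `CO[C@H:9]1[CH:8]=[N:5][CH2:2][C@@H:6]1C`. Within that ring C9-C6 drops to a single bond, while C8 and N5 remain linked by a double bond. Both ring carbons that came from the alkene are stereocentres in the product as drawn.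

The saddle point and the minima on both sides of it were optimised at B3LYP-D3(BJ)/def2-SVP in the gas phase; every further energy is a single point on those structures. How high is the barrier of this ring closure, and how much energy does the step set free? By how much does each answer differ from one level to the next?

A convention comes before the energies: unless something else is named, an energy here is an electronic energy at B3LYP-D3(BJ)/def2-SVP in the gas phase, and a barrier is counted from the separated molecules. For the approach of the two molecules the calculation finds a 10.2 kcal/mol barrier in electronic energy above the separated molecules at B3LYP-D3(BJ)/def2-SVP in the gas phase. The ring closure itself comes with a -64.3 kcal/mol reaction energy in electronic energy between the separate, relaxed molecules of the two sides at B3LYP-D3(BJ)/def2-SVP in the gas phase.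

The single points are now taken one by one. Next, the saddle point stands for a 13.1 kcal/mol barrier in electronic energy above the separated molecules at M06-2X/def2-TZVP//B3LYP-D3(BJ)/def2-SVP in the gas phase, and set against B3LYP-D3(BJ)/def2-SVP, M06-2X/def2-TZVP//B3LYP-D3(BJ)/def2-SVP raises the barrier, counted from the separated molecules, by 2.9 kcal/mol, both in electronic energy in the gas phase. The product side corresponds to a -67.3 kcal/mol reaction energy in electronic energy between the separate, relaxed molecules of the two sides at M06-2X/def2-TZVP//B3LYP-D3(BJ)/def2-SVP in the gas phase.

What do the remaining two single points give for the same two quantities? One result is a 12.5 kcal/mol barrier in electronic energy above the separated molecules at ωB97X-D/def2-SVP//B3LYP-D3(BJ)/def2-SVP in the gas phase; set against B3LYP-D3(BJ)/def2-SVP, ωB97X-D/def2-SVP//B3LYP-D3(BJ)/def2-SVP raises the barrier, counted from the separated molecules, by 2.4 kcal/mol, both in electronic energy in the gas phase. The step then has a -72.9 kcal/mol reaction energy in electronic energy between the separate, relaxed molecules of the two sides at ωB97X-D/def2-SVP//B3LYP-D3(BJ)/def2-SVP in the gas phase.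

Then the computed value is a 14.1 kcal/mol barrier in electronic energy above the separated molecules at ωB97X-D/def2-TZVP//B3LYP-D3(BJ)/def2-SVP in the gas phase, and the product is reached with a -69.3 kcal/mol reaction energy in electronic energy between the separate, relaxed molecules of the two sides at ωB97X-D/def2-TZVP//B3LYP-D3(BJ)/def2-SVP in the gas phase. As for the difference, set against B3LYP-D3(BJ)/def2-SVP, ωB97X-D/def2-TZVP//B3LYP-D3(BJ)/def2-SVP raises the barrier, counted from the separated molecules, by 3.9 kcal/mol, both in electronic energy in the gas phase.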